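`c1c(cc(C(=O)N(c2c(cc(c(C)[c:5]2)F)F)C[CH:2]=[CH2:4])cc1)S(=O)(N[C@@H]1COCC1)=O`

The bonds to examine are C2-C5 and C4-C2, and the step as drawn is `c1c(cc(C(=O)N(c2c(cc(c(C)[c:5]2)F)F)C[CH:2]=[CH2:4])cc1)S(=O)(N[C@@H]1COCC1)=O>>N1(C[C@H:2]([c:5]2c1c(F)cc(F)c2C)[CH2:4])C(=O)c1cccc(c1)S(=O)(=O)N[C@H]1CCOC1`. C2-C5 forms between two carbons that share no bond in the reactant, and C4-C2 falls to a single bond; the drawing shows no bond breaking. The drawing shows a closure of a five-membered ring by an aryl radical on an allyl group. In the reactant, C5 is the ring carbon that carries the unpaired electron. It stands between the ring carbon bearing the nitrogen and the ring carbon bearing the methyl group. The two fluorine atoms stand on the ring carbons next to these two, with one ring hydrogen between them. The nitrogen also carries an acyl group, whose benzene ring bears the sulfonamide. C2 is the inner alkene carbon of the allyl group, bonded to the methylene group on nitrogen, and C4 is its terminal carbon. In the product, C2 is a member of the new ring, and the unpaired electron sits on C4, the methylene group attached to it. How close do C2 and C5 come at the transition state? How much has C4-C2 stretched there? The reactant has C4-C2 at 1.32 Å at the reactant end of the path. The transition state has C2-C5 of length 2.28 Å at the saddle point and a C4-C2 distance of 1.35 Å at the saddle. The product has a C2-C5 separation of 1.52 Å in the path's last minimum and a C4-C2 distance of 1.48 Å at the product end of the path. How high does the barrier lie, and where does the energy of the product lie? For these questions, counting starts at the path's first minimum, with gas-phase electronic energy. A neural network potential named OrbMol v2 produced both energies and geometries. The calculation gives this step a 4.2 kcal/mol barrier. For the step as a whole, it gives a reaction energy of -30.8 kcal/mol, from start to end of the path. One initial conformer underlies the barrier. The potential imitates ωB97M-V/def2-TZVPD.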